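The forecaster could see the structures, the bonds that change, the level and the medium, and it could see no number of the calculation. The reaction as drawn is `C1(NC(=C(C(OC)=O)C(c2[c:8]([Cl:9])nc3n2cc(Cl)s3)C=1C(=O)OC)C)C.[O-:2][c:7]1ccc(cc1)F>>CC1NC(=C(C(c2[c:8](nc3sc(cn32)Cl)[O:2][c:7]2ccc(F)cc2)C=1C(=O)OC)C(OC)=O)C.[Cl-:9]`. The drawing shows an attack by an anion at an aromatic carbon that bears a halogen. The substrate carries two chlorines, one on C8 and one on the ring that holds the sulfur, and only the one on C8 leaves. The 4-fluorophenoxide has its oxygen O2 on C7, para to the fluorine. So C8-O2 forms, C8-Cl9 breaks, and chloride is the second product.

The forecaster reasoned that the fused ring would be a poor acceptor of negative charge, since its bridgehead nitrogen and its sulfur should donate into it. It thought that the saturated carbon of the neighbouring dihydropyridine could spread no charge either. It judged the 4-fluorophenoxide to be only moderately aggressive. The large group beside C8 was thought to hinder the approach of the oxygen. The forecaster also assumed that the two partners would attract each other before reaction, and it reasoned that giving up this attraction would add to the barrier. The forecaster inferred its barrier from these points. For the geometry, the forecaster reasoned that a poor acceptor ring would need the oxygen to come in close before the chloride departed to any great degree. It expected C8-Cl9 to be stretched at the transition state, with the negative charge shared between ring, chlorine and oxygen.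

Now for the height of the step. Gas-phase electronic energy is meant, measured from the complex of both partners. The source of coordinates and energies is OrbMol v2, which is a neural network potential. The calculation returns a 33.2 kcal/mol barrier; the blind guess of 28.0 kcal/mol for the barrier turned out 5.2 kcal/mol too low. The whole step carries a reaction energy of -38.2 kcal/mol, from the first minimum to the last, the products staying together as one complex. One conformer and arrangement of the partners was followed, and a lower one is not ruled out.

Next comes the saddle point itself. Charges and Wiberg bond orders are from GFN2-xTB. The saddle point shows C8-O2 with a bond order of 0.59 in the transition structure and C8-Cl9 with a bond order of 0.81. The phenoxide side of the new link has C7-O2 with a bond order of 1.17. On the charges, the substrate has taken up electron density at the transition state, and the 4-fluorophenoxide has given up electron density at the saddle point.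

Then the lengths, beginning with the new bond. The optimised structures give C8-O2 of length 1.36 Å at the product end of the path. Beside it stands C8-O2 measuring 1.69 Å in the transition structure, and the guess of 1.85 Å for C8-O2 lay 0.16 Å too long. For the bond to chlorine, the optimised structures give a C8-Cl9 distance of 1.73 Å at the reactant end. Opposite it stands C8-Cl9 measuring 1.86 Å in the transition state, and the guess of 2.10 Å for C8-Cl9 proved 0.24 Å too long. The potential stands in for ωB97M-V/def2-TZVPD. To agree with DFT on like steps, the energy of the saddle point was lowered by three tenths of a kcal/mol.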